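At the reactant end of the path, before any bond has started to change, there is a single open-chain cation, and the step as drawn runs `CC(C)(C)[C:3](C(=[OH+])[C:8](F)=[CH2:7])=[CH2:9]>>CC(C)(C)[C:3]1=C(O)[C+:8](F)[CH2:7][CH2:9]1`. The step drawn here, read from left to right, is a Nazarov cyclisation.

Read the left side from its middle. The central carbon carries no label. It is a carbonyl carbon whose oxygen holds a hydrogen and the formal positive charge, and it has an alkenyl arm on each side. On one side it is bonded to C8, which bears a fluorine atom and is double-bonded to the methylene end C7. On the other side it is bonded to C3, which bears a tert-butyl group and is double-bonded to the methylene end C9. The two arms are therefore different at their inner carbons: fluorine on C8, tert-butyl on C3. The two outer carbons, C7 and C9, carry hydrogens and no other group.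

Now follow the atoms to the right side. One new bond forms in this step: C7-C9, which joins the two methylene ends. C7-C8 drops to a single bond. C3-C9 drops to a single bond as well. The chain has closed on itself, so the product holds a five-membered ring made of C3, C9, C7, C8 and the central carbon. No atom enters or leaves, and the product is a cation with the same atoms as the reactant.

The groups stay where they were. The tert-butyl group is still on C3, now a ring carbon, and the fluorine is still on C8. C7 and C9 are now two neighbouring methylene groups of the ring. The link from the central carbon to oxygen is drawn double on the left and single on the right, so the oxygen is now part of a neutral hydroxyl group. The ring's one drawn double bond stands between the central carbon and C3. The formal positive charge is drawn on C8, the ring carbon that bears the fluorine and lies next to the hydroxyl-bearing carbon.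

Counted from the minimum at the reactant end of the path, the energies are electronic, at B3LYP-D3(BJ)/def2-SVP in the gas phase; how far a bond has come is measured by the share made of its change in Wiberg bond order from end to end of the path. 13.0 kcal/mol is the barrier, -22.7 kcal/mol the reaction energy. The saddle point has C7-C9 at 2.26 Å (bond order 0.37). The 48 steps of its class, computed alike, have a median of 43% for how far the forming bond has come at the saddle point, and eight of ten lie between 32% and 51%; here it is 34%: this step lies inside that span. These steps split at their median reaction energy, -4.2 kcal/mol: the half with the lower reaction energies has its saddle points at a median of 36%, the other half at 48%: in this class the bonds have come less far at the saddle points of the steps with the lower reaction energies; this step is of the half with the lower reaction energies. Three classes computed alike, in the order of their median reaction energies, each with that median and with the median of how far the bonds have come at its saddle points: a gas-phase shift of a hydrogen from oxygen to silicon within the Lewis adduct of a silylene with a single water or alcohol molecule, the second half of the insertion into the O-H bond, 39 steps: -55.9 kcal/mol, 60%; a transfer of two hydrogens from an amine borane to an imine, 53 steps: -19.8 kcal/mol, 38%; this step's class, 48 steps: -4.2 kcal/mol, 43%. Within 11 points of the median of this step's class: there lie eight of ten or more of its steps, and so much a next step of the class has to allow for; less far the lower that next step's reaction energy.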